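Start with the substituents, reading `C[C:1]1=[CH:11][CH2:3][CH:8]=[C:10](c2ccco2)[CH2:6]1`: a methyl group stands on C1 and a furyl group on C10, and both of these ring carbons are bonded to C6, one of the two reacting carbons. The product side is `C[c:1]1[cH:11][cH:3][cH:8][c:10](-c2ccco2)[cH:6]1` plus `[H][H]`. The step drawn here, read from left to right, is a loss of dihydrogen from a cyclohexa-1,4-diene to an arene. On the left stands one molecule, a six-membered carbon ring with the furan ring attached as a substituent. On the right stand two molecules: a benzene ring linked to the furan ring, with the methyl and furyl groups meta to each other, and a molecule of dihydrogen. The reacting carbons C3 and C6 are the two methylene carbons of the diene, para to each other across the ring. C3 carries H3 and a second hydrogen, and beyond these two hydrogens it has no substituent. C6 carries H6 and a second hydrogen. Two bonds break, H3-C3 and C6-H6. One bond forms, H3-H6, joining a hydrogen from each methylene carbon. C3-C11, C3-C8, C1-C6 and C6-C10 are single bonds in the diene, and each gains double-bond character in the arene. C11-C1 and C10-C8 are the drawn double bonds of the diene, and each becomes a ring bond of the arene. In this class one molecule becomes two; the level is B3LYP-D3(BJ)/def2-SVP in the gas phase, for geometries and harmonic frequencies too; both reaction energies are differences between the separate, relaxed molecules of the two sides, product side less reactant side; free energies are for ideal gases at 298.15 K, each species at 1 atm. A correction of -15.3 kcal/mol leads from this step's reaction energy of 1.0 kcal/mol in electronic energy to -14.3 kcal/mol in free energy. The entropy term alone comes to -9.5 kcal/mol: two molecules move and turn freely where one did, and what was vibration is now free motion; the remaining -5.8 kcal/mol of the correction comes from zero-point energy and thermal enthalpy. Leaving the class aside and counting all 8,144 computed steps in which one molecule becomes two, none larger than 24 non-hydrogen atoms, the median of the corrections is -15.1 kcal/mol and four in five fall between -17.1 kcal/mol and -13.3 kcal/mol; for a similar step of a class not counted here: take 15.1 kcal/mol off its electronic reaction energy; margin 2.0 kcal/mol. That margin comes from the steps counted, most of which lose a small molecule, and does not hold for every class: many steps that split a molecule take off about 18 kcal/mol. The 117 steps counted for this class have their median correction at -13.8 kcal/mol, and four in five of the corrections lie between -15.3 kcal/mol and -13.3 kcal/mol; this step's own correction lies at the lower end of that range. The finer rule puts the reaction energy in free energy of a further step of the class at its electronic reaction energy less 13.8 kcal/mol, margin 1.5 kcal/mol, as far as that range reaches from the median; it is the correction's spread that the margin measures: how accurate the reaction energy is at this level is another matter. On this step the coarser rule gives -14.1 kcal/mol against -14.3 kcal/mol computed: 0.2 kcal/mol apart, inside the coarser rule's margin of 2.0 kcal/mol. The class's rule on this step: 1.0 kcal/mol less 13.8 kcal/mol gives -12.8 kcal/mol, 1.5 kcal/mol from the computed -14.3 kcal/mol, inside the class's margin of 1.5 kcal/mol; here the coarser rule comes nearer.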